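`CS[C:3]([O:2][CH2:1][C:6](Cl)=[CH2:5])=[S:7]`

I read the groups first. C3 carries a methylthio group, O2 and a double bond to S7. O2 leads to the methylene C1. C1 is bonded to C6, which bears chlorine and a double bond to the methylene end C5. I write the step down: `CS[C:3]([O:2][CH2:1][C:6](Cl)=[CH2:5])=[S:7]>>CS[C:3](=[O:2])[S:7][CH2:5][C:6](Cl)=[CH2:1]`. As drawn, from left to right, this step is a concerted [3,3] rearrangement of an O-allylic thiono compound to the S-allylic thiolo compound.

I commit to the bookkeeping. S7-C5 forms and O2-C1 breaks. C3-O2 rises to a double bond and S7-C3 drops to a single bond. C1-C6 rises to a double bond and C6-C5 drops to a single bond. At the transition state the reacting atoms form a ring of six atoms, a boat.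

What would one expect from these structures? The forecaster reasoned that a carbon-oxygen double bond was much stronger than a carbon-sulfur double bond. It reasoned that swapping a carbon-oxygen single bond for a carbon-sulfur single bond would leave the exchange strongly favourable. The step should be clearly downhill. The forecaster thought that a chair would normally be preferred for such a ring. It thought that a boat would cost a penalty on top of a chair barrier. The forecaster argued that the long soft bond from sulfur to C5 would keep that penalty smaller than in all-carbon cases. The barrier should therefore be a chair barrier plus that penalty.

I need numbers now. What follows is electronic energy at ωB97M-V/def2-TZVP on geometries from B3LYP-D3(BJ)/def2-SVP in the gas phase wherever nothing else is named, with each barrier counted from the reactant at its lowest located minimum. The saddle point stands at a barrier of 32.3 kcal/mol in electronic energy above the reactant at its lowest located minimum at ωB97M-V/def2-TZVP//B3LYP-D3(BJ)/def2-SVP in the gas phase. The blind forecast of 31.0 kcal/mol for the barrier in electronic energy above the reactant at its lowest located minimum at ωB97M-V/def2-TZVP//B3LYP-D3(BJ)/def2-SVP in the gas phase came out 1.3 kcal/mol too low, which counts as a hit.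

Now I go through the kinds of energy, one at a time. The first correction leaves a barrier of 30.6 kcal/mol in electronic energy with zero-point energy above the reactant at its lowest located minimum at ωB97M-V/def2-TZVP//B3LYP-D3(BJ)/def2-SVP in the gas phase. Enthalpy comes next, at a barrier of 30.4 kcal/mol in enthalpy above the reactant at its lowest located minimum at ωB97M-V/def2-TZVP//B3LYP-D3(BJ)/def2-SVP in the gas phase. For free energy I write a barrier of 31.4 kcal/mol in free energy (harmonic, 1 atm) above the reactant at its lowest located minimum at ωB97M-V/def2-TZVP//B3LYP-D3(BJ)/def2-SVP in the gas phase. The low modes get their own treatment, and I write a barrier of 31.0 kcal/mol in free energy (low modes after Grimme, 1 atm) above the reactant at its lowest located minimum at ωB97M-V/def2-TZVP//B3LYP-D3(BJ)/def2-SVP in the gas phase.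

One term remains. The standard state is the fixed pressure or concentration at which every species is counted in a free energy, and for dissolved species it is a fixed concentration. With the harmonic modes I note a barrier of 31.4 kcal/mol in free energy (harmonic, 1 M) above the reactant at its lowest located minimum at ωB97M-V/def2-TZVP//B3LYP-D3(BJ)/def2-SVP in the gas phase. With the low modes after Grimme I note a barrier of 31.0 kcal/mol in free energy (low modes after Grimme, 1 M) above the reactant at its lowest located minimum at ωB97M-V/def2-TZVP//B3LYP-D3(BJ)/def2-SVP in the gas phase.

Now the zero. The minimum at the reactant end of the path is a starting point of its own. From there I get a barrier of 32.3 kcal/mol in electronic energy above the minimum at the reactant end of the path at ωB97M-V/def2-TZVP//B3LYP-D3(BJ)/def2-SVP in the gas phase.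

Where does the step lead? The geometry method gives a reaction energy of -11.7 kcal/mol in electronic energy between the minima at the two ends of the path at B3LYP-D3(BJ)/def2-SVP in the gas phase. The path ends at a reaction energy of -13.1 kcal/mol in electronic energy between the minima at the two ends of the path at ωB97M-V/def2-TZVP//B3LYP-D3(BJ)/def2-SVP in the gas phase. The separate molecules give a reaction energy of -15.0 kcal/mol in electronic energy between the separate, relaxed molecules of the two sides at ωB97M-V/def2-TZVP//B3LYP-D3(BJ)/def2-SVP in the gas phase. The blind forecast of -14.0 kcal/mol for the reaction energy in electronic energy between the separate, relaxed molecules of the two sides at ωB97M-V/def2-TZVP//B3LYP-D3(BJ)/def2-SVP in the gas phase came out 1.0 kcal/mol too high, which counts as a hit.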